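How high is the barrier for this step? I turn to the drawing.

`[Pd:6]([C@@H:4]([CH2:3]c1nc(c(n([C@H](C)C2CC2)c1)=O)Nc1c(nc(C)cc1C)C)C(=O)OC)(<-[P:2](C)(C)C)[Br:5]>>[PdH:6]<-1([Br:5])(<-[P:2](C)(C)C)<-[CH:4](=[CH:3]1c1nc(Nc2c(nc(cc2C)C)C)c(n(c1)[C@@H](C1CC1)C)=O)C(OC)=O`

The step is the loss of a beta hydrogen from a palladium alkyl to the metal. I want a number for it, and I know where it comes from. The neural network potential OrbMol v2 yielded both geometries and energies. I read the metal first. At the start Pd6 holds trimethylphosphine and bromide. At the start H3 and C3 are held by Pd6 in an agostic contact that is not drawn. C4 carries a methyl ester. C3 carries a pyrazinone ring. That ring bears a cyclopropyl ethyl group on nitrogen and an amino link to a trimethylpyridine. By the drawing, Pd6-H3 forms, and C3-H3 breaks; C3 joins Pd6 as part of the bound alkene. The bound alkene ends with its two groups on opposite sides of the double bond. On Pd6, C4 lies opposite P2 at the start and the former H3 opposite Br5 at the end; forms with the ligands rearranged were left out.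

A forecaster went first and saw the drawing, the type of step and a note on the start, and no number. The forecaster reasoned that the agostic contact had already paid for opening a site and bringing the hydrogen to the metal, leaving only a short slide of H3 from C3 to Pd6. The trimethylphosphine was judged a strong donor that kept the metal rich enough to accept the hydride and give electrons back to the growing alkene, while bromide, a weak donor opposite the incoming hydrogen, let the new bond be strong. The ester and the electron-poor ring promised a conjugated alkene that eased the product side and the saddle, and that ring also weakened the agostic donation a little. Against this the forecaster charged some cost for the extra substitution at C3 as the alkene swung into the coordination plane. The barrier came out small in that thinking, with a saddle fairly late in hydrogen transfer.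

I turn to the calculation. OrbMol v2 was fitted to ωB97M-V/def2-TZVPD, and a small network trained at that level on similar steps corrected its electronic energies. One convention comes first. The scale is gas-phase electronic energy, from the first minimum, if nothing else is said. The answer to my question is a barrier that comes to 3.1 kcal/mol in electronic energy. The path was followed from a single starting conformer. The guess for the barrier in electronic energy, 5.0 kcal/mol, came out 1.9 kcal/mol too high. Thermal terms give a barrier of 2.3 kcal/mol in free energy (298 K, one atmosphere, Grimme's treatment of low modes). Thermal terms were taken from the uncorrected potential. I keep one caution in mind. The electronic energies contain no zero-point energy, and a hydrogen moves in this step. Now the far end of the step. The end lies at -0.4 kcal/mol in electronic energy against the start, which counts as level. In free energy at 298 K, the end minus the start is -1.0 kcal/mol.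

Where does the hydrogen sit at the saddle? C3-H3 is 1.21 Å in the first minimum and 1.68 Å at the saddle point. The forecast of 1.42 Å for C3-H3 at the saddle was 0.26 Å too short. Pd6-H3 passes from 1.56 Å at the saddle point to 1.55 Å in the second minimum. For Pd6-H3 at the saddle the guess was 1.62 Å, 0.06 Å too long. Pd6-C3 is 2.28 Å in the first minimum and 2.24 Å at the transition state. How far has the alkene formed? C4-C3 moves from 1.49 Å through 1.41 Å in the transition structure to 1.36 Å. In the first minimum Pd6-C4 is 2.05 Å, at the transition state 2.15 Å, in the second minimum 2.29 Å. I check the other ligands last. In the first minimum Pd6-P2 is 2.33 Å, at the saddle point 2.28 Å, in the second minimum 2.23 Å. Pd6-Br5 is 2.44 Å in the first minimum, 2.49 Å at the saddle and 2.53 Å in the second minimum. I also mark the limit of all this. This is one step of the cycle, from a complex treated as already formed.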